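Look at the two partners first, and ask what sits on the reacting atoms. In `COC(=O)[N-:7][N+:1](C)=[CH2:6]` you have a methylene end, C6, bonded to N1. N1 carries a methyl group and a formal positive charge. Next to it stands N7, with a formal negative charge and the ester group. In `c1cc([C:2]#[CH:9])ccn1` the alkyne carbon C2 carries the pyridine ring, and C9 is the terminal carbon with its hydrogen. What do you get when they meet? Here is the step as drawn: `COC(=O)[N-:7][N+:1](C)=[CH2:6].c1cc([C:2]#[CH:9])ccn1>>COC(=O)[N:7]1[N:1](C)[CH2:6][C:2](c2ccncc2)=[CH:9]1`. The step drawn here, read from left to right, is a 1,3-dipolar cycloaddition of an azomethine imine to an alkyne. Two bonds form, C6-C2 and N7-C9. C6-N1 drops to a single bond. The product holds a five-membered ring with two neighbouring nitrogens.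

How high should the climb be? The forecaster judged this dipole moderately stabilised by the acyl group on N7. It reasoned that the pyridyl alkyne would be moderately activated. Dispersion between the ring and the dipole should trim the barrier a little, and a favourable donor-acceptor match should help too. And the energy of the whole step? The forecaster reasoned that two new bonds would replace a pi bond of the alkyne and the weak pi bond of the dipole. It expected an exothermic step, tempered by the lost delocalisation into the carbonyl.

Now let us turn to energies: here the level is ωB97M-V/def2-TZVP//B3LYP-D3(BJ)/def2-SVP in the gas phase, energies are told in electronic energy and a barrier is measured from the separated molecules, save where something else is named. For this saddle point the calculation gives an 8.0 kcal/mol barrier at ωB97M-V/def2-TZVP//B3LYP-D3(BJ)/def2-SVP in the gas phase, in electronic energy, above the separated molecules. The blind forecast of 13.0 kcal/mol for the barrier in electronic energy above the separated molecules at ωB97M-V/def2-TZVP//B3LYP-D3(BJ)/def2-SVP in the gas phase proved 5.0 kcal/mol too high.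

Does that number stay put when you change the method? Keeping the structures of the saddle point and of the minima on both sides as B3LYP-D3(BJ)/def2-SVP gave them, the barrier in electronic energy above the separated molecules in the gas phase is 4.5 kcal/mol at B3LYP-D3(BJ)/def2-SVP, 4.1 kcal/mol at B3LYP-D3(BJ)/6-31G(d), 8.0 kcal/mol at B3LYP-D3(BJ)/def2-TZVP, 6.6 kcal/mol at ωB97X-D/def2-SVP and 8.0 kcal/mol at ωB97M-V/def2-TZVP. Now take each change in turn, starting with the basis set: set against B3LYP-D3(BJ)/def2-SVP, B3LYP-D3(BJ)/6-31G(d)//B3LYP-D3(BJ)/def2-SVP moves the barrier, counted from the separated molecules, by 0.4 kcal/mol: the two values count as about the same; both barriers are in electronic energy in the gas phase. With a further basis set, set against B3LYP-D3(BJ)/def2-SVP, B3LYP-D3(BJ)/def2-TZVP//B3LYP-D3(BJ)/def2-SVP raises the barrier, counted from the separated molecules, by 3.5 kcal/mol; both barriers are in electronic energy in the gas phase. Swapping the functional, set against B3LYP-D3(BJ)/def2-SVP, ωB97X-D/def2-SVP//B3LYP-D3(BJ)/def2-SVP raises the barrier, counted from the separated molecules, by 2.1 kcal/mol; both barriers are in electronic energy in the gas phase.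

What does a surrounding medium do to the barrier? For one solvent and two continuum models, the barrier, counted from the separated molecules, rises by 3.1 kcal/mol on the way from the gas phase into a conductor-like polarizable continuum model of acetonitrile, at B3LYP-D3(BJ)/def2-SVP, in electronic energy, and the barrier, counted from the separated molecules, rises by 2.1 kcal/mol on the way from the gas phase into the SMD (solvation model based on density) continuum model of acetonitrile, at B3LYP-D3(BJ)/def2-SVP, in electronic energy. For a second solvent, the barrier, counted from the separated molecules, rises by 1.7 kcal/mol on the way from the gas phase into a conductor-like polarizable continuum model of toluene, at B3LYP-D3(BJ)/def2-SVP, in electronic energy, while the barrier, counted from the separated molecules, moves by 0.8 kcal/mol on the way from the gas phase into the SMD (solvation model based on density) continuum model of toluene, at B3LYP-D3(BJ)/def2-SVP, in electronic energy: the two values count as about the same.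

Where does the step lead? The geometry's own method gives a -57.6 kcal/mol reaction energy at B3LYP-D3(BJ)/def2-SVP in the gas phase, in electronic energy, between the minima at the two ends of the path. The path shows a -57.3 kcal/mol reaction energy at ωB97M-V/def2-TZVP//B3LYP-D3(BJ)/def2-SVP in the gas phase, in electronic energy, between the minima at the two ends of the path. The two sides also have a -64.6 kcal/mol reaction energy at ωB97M-V/def2-TZVP//B3LYP-D3(BJ)/def2-SVP in the gas phase, in electronic energy, between the separate, relaxed molecules of the two sides. The blind forecast of -55.0 kcal/mol for the reaction energy in electronic energy between the separate, relaxed molecules of the two sides at ωB97M-V/def2-TZVP//B3LYP-D3(BJ)/def2-SVP in the gas phase proved 9.6 kcal/mol too high.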